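`C[C:7](=[O:1])/[C:3](N)=[C:8](\C)N`

Start at the four reacting atoms as drawn: C3 and C8 are the two ends of a carbon-carbon double bond, C3 carries an amino group, C8 carries an amino group and a methyl group, and next to C3 sits C7, the carbonyl carbon of a ketone, with its own methyl group and its oxygen O1. The step as drawn is `C[C:7](=[O:1])/[C:3](N)=[C:8](\C)N>>C[C:7]1=[C:3](N)[C@:8](C)(N)[O:1]1`. The steps classed with this one are steps that start from one molecule, taken from a public data set and computed anew; they share one pattern of bonds with it: a carbon-oxygen bond forms, a carbon-carbon single bond becomes a double bond, a carbon-carbon double bond becomes a single bond and a carbon-oxygen double bond becomes a single bond. The class takes in which changing bonds share an atom and leaves out all else in a structure; in size the members go up to 9 non-hydrogen atoms. The reactant is a single open-chain molecule, and O1 and C8 are the two ends of the chain O1, C7, C3, C8. The step joins those two ends. C8-O1 forms, a new single bond from the carbonyl oxygen to the carbon with the methyl and amino groups. C3-C8 drops to a single bond. C3-C7 rises to a double bond. C7-O1 drops to a single bond. At the saddle point the reacting atoms form a ring of four atoms. The product `C[C:7]1=[C:3](N)[C@:8](C)(N)[O:1]1` is a four-membered ring with one oxygen in it; C8 now bears the ring oxygen beside its methyl and amino groups and is a stereocentre as drawn, and C7 bears the ring oxygen and its methyl group. On geometries from B3LYP-D3(BJ)/def2-SVP throughout: electronic energies in the gas phase, with barriers from the minimum at the reactant end of the path. At M06-2X/def2-TZVP this step's barrier is 39.5 kcal/mol, at ωB97M-V/def2-TZVP 36.8 kcal/mol: a move by -2.7 kcal/mol. For that change the class's median is -2.5 kcal/mol over 123 steps computed alike; eight of ten lie between -3.0 kcal/mol and -2.0 kcal/mol; this step lies inside that span. The rule to carry over to a next step of this class computed alike: barrier at M06-2X/def2-TZVP plus the class's median gives the barrier at ωB97M-V/def2-TZVP, within 0.5 kcal/mol for eight of ten or more of the steps counted. Left as it stands, this step's 39.5 kcal/mol at M06-2X/def2-TZVP lies 2.7 kcal/mol from its barrier at ωB97M-V/def2-TZVP; the sum with the median, 37.0 kcal/mol, is 0.2 kcal/mol off, within the allowance. This step is itself among the 123 steps counted.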